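Student: How high is the barrier of this step, and how far does that number differ from level to level?

Tutor: Begin with the groups around the reacting atoms in `FC(F)[CH2:4][OH:8].FC(F)(F)[C:6](C1OCCO1)=[O:2]>>FC(F)[CH:4]=[O:8].FC(F)(F)[C@@H:6](C1OCCO1)[OH:2]`. On the left, C4 carries the oxygen O8 with its hydrogen H8, the hydrogen H4 and a difluoromethyl group. In the second molecule, C6 is double-bonded to O2, and on C6 sit a trifluoromethyl group and a five-membered ring with two oxygen atoms. Now compare the two sides. H4-C4 and O8-H8 break, while H4-C6 and H8-O2 form. C4-O8 rises to a double bond, and C6-O2 drops to a single bond. On the right, C4 and O8 belong to the aldehyde `O=CC(F)F`, and C6 belongs to the alcohol `O[C@H](C1OCCO1)C(F)(F)F`. As drawn, from left to right, this step is an uncatalysed transfer of two hydrogens from an alcohol to a carbonyl group.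

The saddle point and the minima on both sides were optimised at B3LYP-D3(BJ)/def2-SVP, and each other level is a single point on those geometries. That leaves three questions. How high is the barrier at the level of the optimisation? What do the single points give for this same saddle point? And how do the two sides of the step compare in energy?

As a convention for what comes next, the level is B3LYP-D3(BJ)/def2-SVP in the gas phase, the energies are given in electronic energy and a barrier is counted from the separated molecules, unless something else is named. The level of the optimisation yields a barrier of 18.4 kcal/mol at B3LYP-D3(BJ)/def2-SVP in the gas phase, in electronic energy, above the separated molecules. The first single point gives a barrier of 25.1 kcal/mol at B3LYP/def2-SVP//B3LYP-D3(BJ)/def2-SVP in the gas phase, in electronic energy, above the separated molecules. The second single point comes to a barrier of 28.5 kcal/mol at M06-2X/def2-TZVP//B3LYP-D3(BJ)/def2-SVP in the gas phase, in electronic energy, above the separated molecules.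

Now the two sides of the step, in the same order. The level of the optimisation yields a reaction energy of -2.6 kcal/mol at B3LYP-D3(BJ)/def2-SVP in the gas phase, in electronic energy, between the separate, relaxed molecules of the two sides. The first single point gives a reaction energy of -2.1 kcal/mol at B3LYP/def2-SVP//B3LYP-D3(BJ)/def2-SVP in the gas phase, in electronic energy, between the separate, relaxed molecules of the two sides. The second single point comes to a reaction energy of -3.0 kcal/mol at M06-2X/def2-TZVP//B3LYP-D3(BJ)/def2-SVP in the gas phase, in electronic energy, between the separate, relaxed molecules of the two sides.

Finally, return to the barriers and set each single point against the level of the optimisation. For the first single point, at B3LYP-D3(BJ)/def2-SVP, in electronic energy, the D3(BJ) dispersion term lowers the barrier, counted from the separated molecules, by 6.7 kcal/mol. For the second, going from B3LYP-D3(BJ)/def2-SVP to M06-2X/def2-TZVP//B3LYP-D3(BJ)/def2-SVP, in electronic energy in the gas phase, raises the barrier, counted from the separated molecules, by 10.1 kcal/mol.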